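Seeing the structures, the forecaster thought first of the ethoxy group on the double bond. The step is `CC(C)[N:6]=[N+:3]=[N-:5].CCO[C:4](C)=[CH2:9]>>CCO[C@:4]1(C)[N:6](C(C)C)[N:3]=[N:5][CH2:9]1`. The step drawn here, read from left to right, is a 1,3-dipolar cycloaddition of an azide to an alkene. Partner A is `CC(C)[N:6]=[N+:3]=[N-:5]`, which bears N3, N5 and N6, and partner B is `[CH2:9]=[C:4](C)OCC`, which bears C4 and C9. Reading the drawing, N5 is the free end of the azide chain and N6 carries the isopropyl group. C4 carries the ethoxy group and a methyl group, while C9 is a methylene end. Two bonds form, N6-C4 and N5-C9, and N6, N3, N5, C9 and C4 end up in a five-membered ring. C4-C9 drops to a single bond, and so does N6-N3.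

The forecaster reasoned that the ethoxy group on C4 would push density onto C9. It reasoned that the filled orbital of partner B would meet the empty orbital of partner A and that the largest lobe of that orbital would sit on N5. The forecaster expected C9 to reach N5 sooner, with N5-C9 the shorter bond at the transition state. It argued that N6-C4 would stay clearly longer because any positive charge on C4 would be eased by the ethoxy oxygen. The forecaster thought the ethoxy group would ease the barrier by raising the filled orbital of partner B. It assumed that an alkyl azide with no activation and an isopropyl group at N6 would give some of that back. The forecaster inferred from these two pulls a figure for the barrier above the complex of the two partners. The forecaster judged the reaction strongly exothermic. It concluded that the transition state should be early, with the forming bonds still long next to their final single-bond lengths.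

Now to the calculation. The located transition state has a single imaginary frequency of 360i cm-1, and at this point the reacting atoms form a ring of five atoms. The optimised structure has N5-C9 at 2.07 Å at the transition state. The forecast of 2.05 Å for N5-C9 came out 0.02 Å too short, which counts as a hit. Across the ring, the same structure has N6-C4 at 2.25 Å. The forecast of 2.45 Å for N6-C4 came out 0.20 Å too long.

How far have the bonds come at this point? Bond orders are Wiberg bond orders in the IAO basis and charges are IAO charges, at B3LYP-D3(BJ)/def2-SVP. The two new bonds show a bond order of 0.42 for N5-C9 at the transition state and a bond order of 0.24 for N6-C4. The bonds already present stand at a bond order of 1.43 for N6-N3, a bond order of 1.44 for C4-C9 and a bond order of 2.00 for N3-N5. N5-C9 has made 42% of its change in bond order, and N6-C4 has made 26% of its change in bond order. The two forming bonds have made 34% of their change in bond order on average. The blind forecast that the transition state would be early holds: this is an early transition state. Along the path the bonds change in one stage, and along the path N6-C4 lags behind N5-C9. The pair of new bonds has a synchronicity of 0.76 at the transition state.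

That leaves the energy, which is what decides whether a chemist would bother with this step. Unless the sentence names something else, read every energy as electronic energy at ωB97M-V/def2-TZVP on geometries from B3LYP-D3(BJ)/def2-SVP in the gas phase and every barrier as measured from the complex of the two partners. The far end of the path comes with a reaction energy of -24.9 kcal/mol between the minima at the two ends of the path, in electronic energy at ωB97M-V/def2-TZVP//B3LYP-D3(BJ)/def2-SVP in the gas phase. For the climb, the cost of bending each molecule into shape comes next. The electronic distortion energy of partner A at B3LYP-D3(BJ)/def2-SVP in the gas phase, 24.5 kcal/mol, is larger than that of partner B, 8.8 kcal/mol. The 24.5 kcal/mol of electronic energy to distort partner A, the 8.8 kcal/mol of electronic energy to distort partner B and the electronic interaction energy of -18.9 kcal/mol between them add up to the barrier of 14.4 kcal/mol in electronic energy above the separated molecules at B3LYP-D3(BJ)/def2-SVP in the gas phase. Starting from the complex, the climb comes out as a 25.8 kcal/mol barrier above the complex of the two partners, in electronic energy at ωB97M-V/def2-TZVP//B3LYP-D3(BJ)/def2-SVP in the gas phase. The blind forecast of 21.0 kcal/mol for the barrier in electronic energy above the complex of the two partners at ωB97M-V/def2-TZVP//B3LYP-D3(BJ)/def2-SVP in the gas phase came out 4.8 kcal/mol too low.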